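`CCC(=O)[C:7]1=[CH:8][O:4][C:9]1(C)C>>CCC(=O)[C:7]([CH:8]=[O:4])=[C:9](C)C`

`CC(C)(C)[C:7]1=[CH:8][O:4][C:9]1(C)C>>CC(C)(C)[C:7]([CH:8]=[O:4])=[C:9](C)C`

Read from left to right, both reactions drawn here are of one class: each is a four-electron ring opening of a 2H-oxete.

What stays the same in both reactions is the core, a four-membered ring of one oxygen and three carbons that holds one carbon-carbon double bond. In this ring, O4 is bonded to C8 and C9, C8 carries one hydrogen and is double-bonded to C7, and C7 closes the ring through its bond to C9, which bears two methyl groups. In the propanoyl member and the tert-butyl member alike, the O4-C9 bond breaks and the ring opens; no bond forms between atoms that were apart. In the same step, C8-C7 drops to a single bond, while C7-C9 and O4-C8 each rise to a double bond. The one group that is changed sits on C7, a propanoyl group in the propanoyl member and a tert-butyl group in the tert-butyl member. C7 keeps all its neighbours and stands next to C9, the atom that loses its bond to O4. Each product is an open-chain aldehyde with C8 as the aldehyde carbon. The propanoyl member's product carries a ketone carbonyl on C7 as well.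

The barriers are told in electronic energy, in the gas phase; a barrier means, for both members, the height above the reactant at its lowest located minimum; gaps of 1.0 kcal/mol or less are left uncalled; the energies at both levels rest on the geometries optimised at B3LYP-D3(BJ)/def2-SVP. At B3LYP-D3(BJ)/def2-SVP the barrier is 19.7 kcal/mol for the propanoyl member and 27.5 kcal/mol for the tert-butyl member: the propanoyl member has the lower one, by 7.8 kcal/mol. At B3LYP-D3(BJ)/def2-TZVP the calculation gives 18.2 kcal/mol for the propanoyl member and 25.5 kcal/mol for the tert-butyl member, a gap of 7.3 kcal/mol with the propanoyl member as the lower. Set against B3LYP-D3(BJ)/def2-SVP, B3LYP-D3(BJ)/def2-TZVP moves the propanoyl member's barrier by -1.5 kcal/mol and the tert-butyl member's by -2.0 kcal/mol; taken as the tert-butyl member's barrier less the propanoyl member's, the gap is +7.8 kcal/mol at B3LYP-D3(BJ)/def2-SVP and +7.3 kcal/mol at B3LYP-D3(BJ)/def2-TZVP, a move of 0.5 kcal/mol. With 368 pairs of 264 reactions of this class counted, a gap moves by 0.3 kcal/mol in the median where a barrier moves by 1.8 kcal/mol (sizes alone), and by 0.6 kcal/mol or less in eight pairs of ten; among the 296 pairs with a called gap at B3LYP-D3(BJ)/def2-SVP the order is the same at B3LYP-D3(BJ)/def2-TZVP for 291, the other way round for none and too close to call for 5; this pair is among those counted. With a further pair of the class in view, the gap at B3LYP-D3(BJ)/def2-TZVP is estimated as the gap at B3LYP-D3(BJ)/def2-SVP, plus or minus 0.6 kcal/mol in eight cases of ten; a single barrier is another matter: its median move, 1.8 kcal/mol, is at least twice the gap's, 0.3 kcal/mol; what is counted is how the change of level carries through a pair, not the error of either level. With 0.5 kcal/mol, the move of this pair's gap lies within the 0.6 kcal/mol that eight of ten keep; the order of the two holds, with the propanoyl member the lower at B3LYP-D3(BJ)/def2-SVP as at B3LYP-D3(BJ)/def2-TZVP.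

How often such an estimate holds was counted on some computed cases of the class; for further cases it may hold less often.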